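Nothing here is taken on trust, so start with the drawing: `[CH2:5]=[N+:3]=[N-:9].COC(=O)O[C:8]1=[CH:2]CCCC1>>COC(=O)O[C@@:8]12CCCC[C@@H:2]1[CH2:5][N:3]=[N:9]2`. On the left stands a chain of three atoms. C5 is a methylene end with two hydrogens, bonded to N3, the central nitrogen with the formal plus charge. N3 is bonded in turn to N9, the terminal nitrogen with the formal minus charge. On the right stands a six-membered carbon ring with one double bond. That double bond is C2-C8. C8 carries no hydrogen: it bears the oxygen of a methyl carbonate group, and its other neighbour in the ring is a methylene. C2 carries one hydrogen, and its neighbour in the ring is likewise a methylene. The carbonate oxygen thus stands on C8 alone.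

The product as drawn says which atoms meet: C5 is now bonded to C2, and N9 to C8. C5-C2 and N9-C8 are the new bonds. C2-C8 drops to a single bond. C5-N3 drops to a single bond. N3-N9 is drawn double on both sides of the arrow. The formal charges are gone in the product, which has a five-membered ring fused to the six-membered carbon ring, the two rings sharing one bond. C8 now bears the carbonate oxygen, N9 and two ring carbons.

As drawn, from left to right, this step is a 1,3-dipolar cycloaddition of a diazo compound to an alkene.

Everything past the drawing must come from the calculation. The setting, unless another is named: electronic energy, B3LYP-D3(BJ)/def2-SVP, the gas phase, with a barrier measured from the complex of the two partners. The charges are IAO charges and the bond orders are of Wiberg's kind, in the IAO basis.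

Begin with the atoms that must meet. How far apart do C5 and C2 stand, and N9 and C8? 3% into the stretch of the path in which the bonds change, the electronic energy at B3LYP-D3(BJ)/def2-SVP in the gas phase stands at 11.9 kcal/mol above the complex of the two partners; C5-C2 is 2.60 Å long (bond order 0.06), N9-C8 is 2.59 Å long (0.05).

Where does the transition state lie? 36% of the stretch of the path in which the bonds change lies before the transition state. And how far have the two forming bonds moved at that saddle point? At the transition state the two forming bonds stand, on average, at 34% of their change in bond order; under 40% counts as early and over 60% as late, so it is early; the per cent of the stretch measures something else, the place on the way.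

How high is that saddle point? The calculation gives a barrier of 22.3 kcal/mol at B3LYP-D3(BJ)/def2-SVP in the gas phase, in electronic energy, above the complex of the two partners. Beside it stands a barrier of 24.4 kcal/mol at ωB97M-V/def2-TZVP//B3LYP-D3(BJ)/def2-SVP in the gas phase, in electronic energy, above the complex of the two partners. The path runs in one stage.

What lengths and bond orders do C5-C2 and N9-C8 reach beyond the saddle point? 77% into the stretch of the path in which the bonds change, the electronic energy at B3LYP-D3(BJ)/def2-SVP in the gas phase stands at 2.5 kcal/mol below the complex of the two partners; C5-C2 is 1.71 Å long (bond order 0.90), N9-C8 is 1.93 Å long (0.69). The path goes on beyond the point at 77% of that stretch: the energy there is still 21.2 kcal/mol above the minimum at the product end of the path. The step carries a -23.7 kcal/mol reaction energy at B3LYP-D3(BJ)/def2-SVP in the gas phase, in electronic energy, between the minima at the two ends of the path. B3LYP-D3(BJ)/def2-SVP puts this step's reaction energy too high: on the same geometries ωB97M-V/def2-TZVP gives -31.6 kcal/mol.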